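`Cc1cccc([S@@H+:9][Si-:1](C)C)c1`

Bonds to make and break: S9-H9 and Si1-H9, in the reaction `Cc1cccc([S@@H+:9][Si-:1](C)C)c1>>Cc1cccc([S:9][SiH:1](C)C)c1`. As drawn, from left to right, this step is a shift of a hydrogen from sulfur to silicon in the Lewis adduct of a silylene with a single thiol molecule, the second half of the insertion into the S-H bond, computed in the gas phase. S9-H9 breaks and Si1-H9 forms, and H9 is the one atom that changes partner. It starts on S9 and ends on the neighbouring atom Si1, a shift across a single bond. The reactant is drawn with separated formal charges: S9 carries a plus charge, Si1 carries a minus charge, and the bond Si1-S9 joins them. S9 has three bonds, to H9, to Si1 and to a carbon of the benzene ring, and the drawing marks it as a stereocentre. The ring bears one methyl group, meta to the sulfur. Si1 has three bonds in the adduct, to S9 and to two methyl groups, and carries no hydrogen. In the product both formal charges are gone: S9 is a neutral sulfur with two bonds, and Si1 bears the former H9 as its new fourth substituent. On geometries from B3LYP-D3(BJ)/def2-SVP throughout: electronic energies in the gas phase, with barriers from the reactant at its lowest located minimum. This step's barrier reads 6.8 kcal/mol at B3LYP/def2-SVP and 7.6 kcal/mol at B3LYP-D3(BJ)/def2-SVP, a move by +0.8 kcal/mol. The median move among 141 steps of its class computed alike is +0.7 kcal/mol; the middle eight tenths reach from -0.7 kcal/mol to +2.0 kcal/mol: this step lies inside that span. The median move of the class, +0.7 kcal/mol, falls short of the allowance in size, so the allowance weighs more; the B3LYP-D3(BJ)/def2-SVP barrier of a next step computed alike is estimated from its B3LYP/def2-SVP barrier by adding the class's median, and 1.4 kcal/mol is the allowance: eight of ten or more of the counted steps lay inside. With nothing added this step's barriers at B3LYP/def2-SVP and at B3LYP-D3(BJ)/def2-SVP lie 0.8 kcal/mol apart; the class's median added gives a sum of 7.5 kcal/mol, 0.1 kcal/mol away: within the allowance. This step is one of the 141 steps counted.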